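How far along its path does the saddle point of this ester shift lie, and where does that place it among steps of its own kind?

Read the groups off the drawing: `CO[C:1](=O)[C@:6]1(C)[CH:3]=[CH:9][C:4](OC(C)C)=[CH:8]1>>CO[C:1](=O)[C@H:3]1[C:6](C)=[CH:8][C:4](OC(C)C)=[CH:9]1`. On the left stands a cyclopentadiene, with a five-membered ring made of carbon alone. Its one saturated ring atom, C6, carries a methyl group and a methyl ester, whose carbonyl carbon is C1. C6 has two ring neighbours, C3 and C8. C3 bears a hydrogen and is double-bonded to C9, which bears a hydrogen as well. C8 bears a hydrogen and is double-bonded to C4, and C4 carries an isopropoxy group. A single bond joins C9 and C4, linking the two double bonds of the ring.

On the right stands a second cyclopentadiene, with the same three groups on its ring. Its saturated ring atom is C3, which carries a hydrogen and the ester group. C6 carries the methyl group alone, and C4 still carries the isopropoxy group.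

The step drawn here, read from left to right, is a [1,5]-sigmatropic shift of an acyl group around a cyclopentadiene ring.

The group that moves is the ester, and it goes from C6 to the neighbouring ring atom C3. C1-C3 is the new bond, and C1-C6 breaks in the same step. Within the ring, C6-C8 rises to a double bond, and so does C9-C4. C3-C9 drops to a single bond, and so does C4-C8.

Now look at each reacting atom as drawn. C6 starts with four carbon neighbours and ends with three, and its methyl group stays on it throughout. C3 starts with two carbon neighbours and a hydrogen, and ends with three carbon neighbours and that same hydrogen. Each of these two atoms is drawn as a stereocentre in the molecule where it is saturated, C6 on the left and C3 on the right. C4 is bonded to neither C3 nor C6: it links C8 and C9, the ring neighbours of those two atoms, so the isopropoxy group stands one atom removed from each of them. On C1 itself, the methoxy group and the carbonyl oxygen stay in place on both sides of the arrow.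

At B3LYP-D3(BJ)/def2-SVP in the gas phase: electronic energies, counted from the minimum at the reactant end of the path; a bond's progress is the share made of its change in Wiberg bond order between the path's two ends. The step has a barrier of 25.4 kcal/mol and a reaction energy of -7.4 kcal/mol. At the saddle point C1-C3 measures 1.91 Å (bond order 0.41) and C1-C6 measures 1.91 Å (bond order 0.43). The 184 steps of its class, computed alike, have a median of 49% for how far the two forming and breaking bonds have come at the saddle point, and eight of ten lie between 48% and 52%; here it is 48% on the mean: this step lies at the lower edge of that span, within a point of its end. Of these steps the half with a reaction energy of -2.7 kcal/mol or under has its saddle points at a median of 49%, the other half at 50%: within a point of each other: in this class the two halves do not part; this step is of the half with the lower reaction energies. Three classes computed alike, in the order of their median reaction energies, each with that median and with the median of how far the bonds have come at its saddle points: 72 steps of the kind a 1,3-dipolar cycloaddition of a nitrile oxide to a thiocarbonyl group: -35.0 kcal/mol, 23%; 221 steps of the kind a [3,3]-sigmatropic rearrangement of an allylic imidate to an amide (the Overman type): -20.4 kcal/mol, 44%; this step's own class, 184 steps: -2.7 kcal/mol, 49%. A next step of this step's class has 3 points to allow for around the class's median: eight of ten or more of its steps keep within that. At the more reliable ωB97M-V/def2-TZVP the median reaction energy for the 1,3-dipolar cycloaddition of a nitrile oxide to a thiocarbonyl group would be about -45 kcal/mol in place of -35.0 kcal/mol.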